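`C[C:10]([CH3:8])=[CH:9][CH-:6][N+:2]#[C:1]c1cccc(Cl)c1`

I start with what is drawn. C10 carries two methyl groups, and C8 is one of them. C10 is double-bonded to C9, C9 is joined to C6, and C6 bears the negative formal charge. N2 sits next to it with the positive formal charge and is triple-bonded to C1. C1 carries a phenyl ring with chlorine at a meta position. So C8, C10, C9, C6, N2 and C1 make one chain of six atoms, with H8 on C8 at one end and the bare C1 at the other.

The step as drawn is `C[C:10]([CH3:8])=[CH:9][CH-:6][N+:2]#[C:1]c1cccc(Cl)c1>>C[C:10](=[CH2:8])/[CH:9]=[CH:6]\[N:2]=[CH:1]\c1cccc(Cl)c1`.

As drawn, from left to right, this step is a [1,6] shift of hydrogen from a methyl group, cis to the dipole on the far carbon of the vinyl group, to the nitrile carbon of a C-vinyl nitrile ylide, giving a 2-azatriene.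

Now I read the bonds. H8-C8 breaks and H8-C1 forms. C8-C10 rises to a double bond. C10-C9 drops to a single bond. C9-C6 rises to a double bond. N2-C1 drops from a triple to a double bond. Both formal charges are gone in the product.

The saddle point and the minima on both sides were optimised at B3LYP-D3(BJ)/def2-SVP. Every other level in this text is a single point on those geometries. I have three questions. How high is the barrier? How far does that number differ from level to level? What does the reaction energy come to at each level?

Here the level is B3LYP-D3(BJ)/def2-SVP in the gas phase, energies are told in electronic energy and a barrier is measured from the reactant at its lowest located minimum, save where something else is named.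

I take the shifts now. I keep the functional and change the basis set. From B3LYP-D3(BJ)/def2-SVP to B3LYP-D3(BJ)/def2-TZVP//B3LYP-D3(BJ)/def2-SVP the barrier, counted from the reactant at its lowest located minimum, rises by 1.5 kcal/mol; both barriers are in electronic energy in the gas phase. Now I change functional and basis set at once. From B3LYP-D3(BJ)/def2-SVP to ωB97M-V/def2-TZVP//B3LYP-D3(BJ)/def2-SVP the barrier, counted from the reactant at its lowest located minimum, rises by 2.9 kcal/mol; both barriers are in electronic energy in the gas phase.

Next come the barriers themselves, in the same order, and I begin with the geometry's own level. On the geometries optimised at B3LYP-D3(BJ)/def2-SVP, the saddle point's and those of the minima on both sides, the barrier in electronic energy above the reactant at its lowest located minimum in the gas phase comes to 12.6 kcal/mol at B3LYP-D3(BJ)/def2-SVP, 14.1 kcal/mol at B3LYP-D3(BJ)/def2-TZVP and 15.5 kcal/mol at ωB97M-V/def2-TZVP.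

I turn to the other end of the step, the product against the reactant. The calculation assigns the step a -24.9 kcal/mol reaction energy in electronic energy between the reactant and the product, each at its lowest located minimum at B3LYP-D3(BJ)/def2-SVP in the gas phase. Next in the same order stands a -25.1 kcal/mol reaction energy in electronic energy between the reactant and the product, each at its lowest located minimum at B3LYP-D3(BJ)/def2-TZVP//B3LYP-D3(BJ)/def2-SVP in the gas phase. The step closes with a -27.6 kcal/mol reaction energy in electronic energy between the reactant and the product, each at its lowest located minimum at ωB97M-V/def2-TZVP//B3LYP-D3(BJ)/def2-SVP in the gas phase.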